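The bonds to look at in `c1ccc([S@:3]([CH2:9][CH:2]=[CH2:4])=[O:7])nc1>>c1ccc([S:3][O:7][CH2:4][CH:2]=[CH2:9])nc1` are C4-O7 and C9-S3. The step drawn here, read from left to right, is a [2,3]-sigmatropic rearrangement of an allylic sulfoxide or selenoxide (the Mislow-Evans type). The left side is a sulfoxide: S3 carries O7 by a drawn double bond, the allyl chain through C9, and a pyridine ring through the ring carbon next to the nitrogen. S3 is drawn as a stereocentre with a set configuration. The chain runs from the methylene carbon C9 to C2, which bears one hydrogen, and on to the terminal methylene carbon C4, with the double bond between C2 and C4. The right side is a sulfenate ester: the pyridine ring sits on S3, S3 is joined to O7, O7 is joined to C4, and the chain ends in a terminal alkene. C4-O7 is the new bond on the product side, and C9-S3 is gone. C2-C9 rises to a double bond, C4-C2 drops to a single bond, and S3-O7 drops to a single bond. The sulfur of the product carries two single bonds and is drawn with no stereo mark. At the transition state the reacting atoms form a ring of five atoms. Electronic energies in the gas phase are used throughout; both levels are run on one set of geometries, from B3LYP-D3(BJ)/def2-SVP; reaction energies are differences between the reactant and the product, each at its lowest located minimum. For this step the calculation gives a reaction energy of -1.4 kcal/mol at M06-2X/def2-TZVP and of 0.8 kcal/mol at ωB97M-V/def2-TZVP; that is a shift of +2.2 kcal/mol; the reaction energy's sign turns between the two levels. Within the class, over 139 counted steps, the same change of level shifts the reaction energy by +1.4 kcal/mol in the median, by 0.0 kcal/mol to +2.2 kcal/mol in eight of ten; this step is among those counted and lies at the upper end of that span. Given a further step of the class, add 1.4 kcal/mol to the value at M06-2X/def2-TZVP, and the result estimates its reaction energy at ωB97M-V/def2-TZVP; the margin is 1.4 kcal/mol, as far as that span reaches from the median; that margin is on the change of level alone. Worked on this step, -1.4 kcal/mol plus 1.4 kcal/mol makes 0.0 kcal/mol; at ωB97M-V/def2-TZVP the calculation gives 0.8 kcal/mol, 0.8 kcal/mol away, inside the margin.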